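`COC(C[C@@:1](C)([CH3:4])[S@@:7](C)=[O:9])OC`

On the reacting carbon C1 of `COC(C[C@@:1](C)([CH3:4])[S@@:7](C)=[O:9])OC` sit four groups and no hydrogen: the sulfur S7, two methyl groups, one of which is C4, and a methylene link to a carbon that bears two methoxy groups. S7 carries a methyl group and the oxygen O9, drawn with a double bond to sulfur. H4 is one of the three hydrogens on C4, the carbon next to C1. The right-hand side of the step consists of `COC(C[C:1](C)=[CH2:4])OC` and `C[S:7][OH:9]`. Reading across, H4-O9 forms, while H4-C4 breaks and C1-S7 breaks. C4-C1 rises to a double bond, and S7-O9 drops to a single bond. The second methyl group on C1 and the two methoxy groups stay as they are drawn, and the sulfur fragment keeps its own methyl group and O9, which now bears the former H4. As drawn, from left to right, this step is a sulfoxide syn elimination.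

The saddle point and the minima on both sides were optimised at B3LYP-D3(BJ)/def2-SVP in the gas phase, and each further level named here is a single point on those structures. How high is the barrier at the level of the geometry? What does each single point do to that number? And what reaction energy belongs to each level? Unless the sentence names something else, read every energy as electronic energy at B3LYP-D3(BJ)/def2-SVP in the gas phase and every barrier as measured from the reactant at its lowest located minimum.

The shifts come before the barriers. Going from B3LYP-D3(BJ)/def2-SVP to ωB97X-D/def2-SVP//B3LYP-D3(BJ)/def2-SVP, in electronic energy in the gas phase, raises the barrier, counted from the reactant at its lowest located minimum, by 4.5 kcal/mol. For the second single point, going from B3LYP-D3(BJ)/def2-SVP to M06-2X/6-31G(d)//B3LYP-D3(BJ)/def2-SVP, in electronic energy in the gas phase, raises the barrier, counted from the reactant at its lowest located minimum, by 7.5 kcal/mol. The third single point completes the set: going from B3LYP-D3(BJ)/def2-SVP to ωB97M-V/def2-TZVP//B3LYP-D3(BJ)/def2-SVP, in electronic energy in the gas phase, raises the barrier, counted from the reactant at its lowest located minimum, by 10.4 kcal/mol.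

Now the barriers themselves, in the same order of levels, beginning with the level of the geometry. The step there has a barrier of 22.9 kcal/mol at B3LYP-D3(BJ)/def2-SVP in the gas phase, in electronic energy, above the reactant at its lowest located minimum. The first single point gives a barrier of 27.4 kcal/mol at ωB97X-D/def2-SVP//B3LYP-D3(BJ)/def2-SVP in the gas phase, in electronic energy, above the reactant at its lowest located minimum. For the same saddle point, the second brings a barrier of 30.4 kcal/mol at M06-2X/6-31G(d)//B3LYP-D3(BJ)/def2-SVP in the gas phase, in electronic energy, above the reactant at its lowest located minimum. The third assigns the step a barrier of 33.3 kcal/mol at ωB97M-V/def2-TZVP//B3LYP-D3(BJ)/def2-SVP in the gas phase, in electronic energy, above the reactant at its lowest located minimum.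

The two sides of the step also have an energy gap between them, taken here in the same order of levels. The level of the geometry puts it at a 13.5 kcal/mol reaction energy at B3LYP-D3(BJ)/def2-SVP in the gas phase, in electronic energy, between the separate, relaxed molecules of the two sides. Next stands a 12.5 kcal/mol reaction energy at ωB97X-D/def2-SVP//B3LYP-D3(BJ)/def2-SVP in the gas phase, in electronic energy, between the separate, relaxed molecules of the two sides. The second single point yields a 15.0 kcal/mol reaction energy at M06-2X/6-31G(d)//B3LYP-D3(BJ)/def2-SVP in the gas phase, in electronic energy, between the separate, relaxed molecules of the two sides. The third closes the series with a 17.3 kcal/mol reaction energy at ωB97M-V/def2-TZVP//B3LYP-D3(BJ)/def2-SVP in the gas phase, in electronic energy, between the separate, relaxed molecules of the two sides.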